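`CN=[C:4]=[N:7]C.COc1ccccc1[C:1](=[O:9])[OH:3]>>C/N=[C:4](/[NH:7]C)[O:9][C:1](c1ccccc1OC)=[O:3]`

`CN=[C:4]=[N:7]C.N#Cc1cccc([C:1](=[O:9])[OH:3])c1>>C/N=[C:4](/[NH:7]C)[O:9][C:1](c1cccc(C#N)c1)=[O:3]`

Taken from left to right as drawn, each of the two reactions is an addition of a carboxylic acid to a carbodiimide over a ring of six, giving the O-acylisourea.

The single change between the two structures is the ring group on C1: the 2-methoxyphenyl member has a benzene ring with a methoxy group on it, the 3-cyanophenyl member a benzene ring with a cyano group on it. On the left-hand side of each reaction stand two molecules, the carbodiimide and the carboxylic acid. In the carbodiimide, C4 stands between two nitrogens, N7 and one other, with a double bond to each. In the acid, C1 holds O9 by a double bond and O3 by a single bond, and H3 is bonded to O3. The right-hand side of each reaction is one molecule, in which O9 links C4 to C1. Two new bonds appear in both reactions: N7-H3 forms and C4-O9 forms. The O3-H3 bond breaks. N7-C4 drops to a single bond, O9-C1 drops to a single bond, and C1-O3 rises to a double bond. On both sides of each reaction the changed group is bonded directly to C1, an atom whose bonds change. The methoxy group of the 2-methoxyphenyl member stands on the ring carbon next to the one joined to C1. The cyano group of the 3-cyanophenyl member stands with one ring carbon between it and the one joined to C1.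

Only the medium changes; the reaction energies stay electronic and at B3LYP-D3(BJ)/def2-SVP; a difference of 1.0 kcal/mol or less is too close to call; above that, the lower reaction energy is the more negative or less positive one; reactants and products keep their gas-phase structures, and the solvent model is applied to these in a single-point calculation; a reaction energy is, for both members, the difference between the separate, relaxed molecules of the two sides, left-hand side subtracted from right-hand side.

The reaction energies in the gas phase are -22.1 kcal/mol (the 2-methoxyphenyl member) and -20.7 kcal/mol (the 3-cyanophenyl member): the 2-methoxyphenyl member is lower in reaction energy by 1.4 kcal/mol.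

In a conductor-like polarizable continuum model of toluene the 2-methoxyphenyl member shows a reaction energy of -19.7 kcal/mol, the 3-cyanophenyl member one of -18.5 kcal/mol: a difference of 1.2 kcal/mol, and the 2-methoxyphenyl member lies lower.

Subtracting the 2-methoxyphenyl member's reaction energy from the 3-cyanophenyl member's gives the energy of a formal exchange: the 3-cyanophenyl member's reaction forwards, the 2-methoxyphenyl member's backwards.

On going from the gas phase to the conductor-like model of toluene the reaction energy of the 2-methoxyphenyl member shifts by +2.4 kcal/mol, the one of the 3-cyanophenyl member by +2.2 kcal/mol; the difference between the two changes by 0.2 kcal/mol, from +1.4 kcal/mol to +1.2 kcal/mol.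

Within the class (38 counted pairs from 38 reactions), 0.1 kcal/mol is the median size of a difference's change, 2.0 kcal/mol that of a reaction energy's shift; in eight pairs out of ten the change is 0.3 kcal/mol or less; a lower member is named in the gas phase in 11 pairs; in the conductor-like model of toluene that member stays lower in 11, gives way in none, and the call is too close in none; this pair is one of the pairs counted for the class.

In the case of one more pair from this class, take the difference as it stands in the gas phase and use that value in the conductor-like model of toluene: eight pairs out of ten stay within 0.3 kcal/mol; the ranking is kept in 11 of 11 ranked pairs; one reaction energy alone shifts by 2.0 kcal/mol in the median, at least double the 0.1 kcal/mol of a difference; the 0.3 kcal/mol reflects how the differences scatter, not how accurate the continuum model is.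

This pair: a change of 0.2 kcal/mol in the difference, within the 0.3 kcal/mol that covers eight pairs in ten; and the 2-methoxyphenyl member keeps the lower reaction energy from the gas phase to the conductor-like model of toluene.

How often such an estimate holds was counted on some computed cases of the class; for further cases it may hold less often.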